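The bonds to be made and broken go by their atom labels, and you read those labels off the reaction as drawn: `N#CC[C:3]#[N+:9][S-:2].COC[C:1](c1ncco1)=[O:5]>>COC[C@:1]1(c2ncco2)[C:3](CC#N)=[N:9][S:2][O:5]1`.

The step drawn here, read from left to right, is a 1,3-dipolar cycloaddition of a nitrile sulfide to a carbonyl group.

This way round is one of two ways in which these two partners could add; calculation alone does not settle which way such partners take in an experiment.

What are the two partners? One is the nitrile sulfide `N#CC[C:3]#[N+:9][S-:2]`, a chain of C3, N9 and S2 with a formal plus charge on N9 and a formal minus charge on S2. Its C3 carries a cyanomethyl group. The other is the ketone `COC[C:1](=[O:5])c1ncco1`, whose carbonyl group joins C1 and O5. At C1 you find a methoxymethyl group and an oxazole ring, bound through the ring carbon that lies between the ring's nitrogen and its oxygen.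

Which bonds are new? C3-C1 forms, joining the carbon end of the nitrile sulfide to the carbonyl carbon. S2-O5 forms as well, joining the sulfur end to the carbonyl oxygen. And what is gone? No pair of atoms comes apart as drawn. C1-O5 drops to a single bond, and C3-N9, drawn triple in the nitrile sulfide, is drawn double on the product side. The formal charges on N9 and S2 are gone too.

What do you have on the product side? It is `COC[C@@:1]1(c2ncco2)[O:5][S:2][N:9]=[C:3]1CC#N`, one neutral molecule with a five-membered ring of two carbons, an oxygen, a sulfur and a nitrogen. In it C1 is a stereocentre, drawn as one configuration.

The class is one in which two molecules become one; the level is B3LYP-D3(BJ)/def2-SVP in the gas phase, for geometries and harmonic frequencies too; the two reaction energies told here are taken between the separate, relaxed molecules of the two sides, as the product side's energy less the reactant side's.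

For this step the calculation gives a reaction energy of -23.2 kcal/mol in electronic energy and of -20.2 kcal/mol with zero-point energy: its correction is +3.0 kcal/mol.

Joining two molecules into one turns part of their free motion into vibrations; each vibration holds zero-point energy even at absolute zero, and the product side carries more of that energy.

Class aside, over 22,029 computed steps in which two molecules become one, none larger than 28 non-hydrogen atoms, around a median of +4.5 kcal/mol, four in five of the corrections lie from +3.4 kcal/mol to +5.6 kcal/mol; without a class to go by, the estimate is the electronic reaction energy plus 4.5 kcal/mol, give or take 1.1 kcal/mol. That count is mostly of cycloadditions, though, and a whole class of any kind can lie outside its margin.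

Narrowed to this class (63 counted steps) the median correction is +3.7 kcal/mol and four in five fall between +3.1 kcal/mol and +4.6 kcal/mol; this step lies under that range.

The finer rule puts the reaction energy with zero-point energy of a further step of the class at its electronic reaction energy plus 3.7 kcal/mol, margin 0.9 kcal/mol, that range's farthest reach from its median; such a margin covers the correction alone and says nothing of how accurate either reaction energy is.

For this step the coarser estimate is -18.7 kcal/mol, the computed value -20.2 kcal/mol: 1.5 kcal/mol away, outside the coarser rule's margin of 1.1 kcal/mol.

With the class known, -23.2 kcal/mol plus 3.7 kcal/mol comes to -19.5 kcal/mol, which leaves 0.7 kcal/mol to the computed -20.2 kcal/mol, inside the class's margin of 0.9 kcal/mol; the nearer estimate is the class's; a step beyond the end of the class's range that lies nearer the median can still lie inside the class's margin, which is that range's longer side. This step's electronic reaction energy is better taken from ωB97M-V/def2-TZVP, which on the same geometries gives -34.7 kcal/mol.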